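Which bonds have to be made, and which have to change, between which labelled atoms, in `[CH2:3]=[S+:6][O-:5].C[C:7]#[C:1]C(F)(F)F>>C[C:7]1=[C:1](C(F)(F)F)[O:5][S:6][CH2:3]1`?

As drawn, from left to right, this step is a 1,3-dipolar cycloaddition of a sulfine (a thiocarbonyl oxide) to an alkyne.

Which molecules meet? The sulfine `[CH2:3]=[S+:6][O-:5]` is a chain of three heavy atoms: the methylene carbon C3, the sulfur S6 and the oxygen O5. C3 carries two hydrogens and is joined to S6 by a double bond. S6 carries a formal positive charge and O5 a formal negative charge, and S6-O5 is drawn as a single bond. The alkyne `C[C:7]#[C:1]C(F)(F)F` has its triple bond between C7 and C1. C7 carries a methyl group, and C1 carries the trifluoromethyl group.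

Which bonds are new? Two bonds form. C3-C7 joins the methylene carbon to the alkyne carbon with the methyl group, and O5-C1 joins the oxygen to the alkyne carbon with the trifluoromethyl group.

What happens to the bonds already there? C3-S6 drops to a single bond. C7-C1, a triple bond in the alkyne, is a double bond as drawn in the product. S6-O5 is drawn single on both sides, and no bond breaks.

What shape do the reacting atoms take at the saddle point? C3, C7, C1, O5 and S6 form a ring of five atoms there.

What is new in the product `CC1=C(C(F)(F)F)OSC1`? It is a neutral five-membered ring of three carbons, one oxygen and one sulfur, and the formal charges of the sulfine are gone.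

Electronic energies in the gas phase, barriers from the separated molecules; both levels on geometries from B3LYP-D3(BJ)/def2-SVP.

Between B3LYP-D3(BJ)/def2-SVP and B3LYP-D3(BJ)/def2-TZVP this step's barrier moves by +7.5 kcal/mol: from 13.4 kcal/mol to 20.9 kcal/mol.

In its class, 511 steps computed alike, the same change comes to +8.2 kcal/mol in the median and to between +6.9 kcal/mol and +9.8 kcal/mol in eight of ten: this step lies inside that span.

The barrier at B3LYP-D3(BJ)/def2-SVP with the class's median added came within 1.6 kcal/mol of the barrier at B3LYP-D3(BJ)/def2-TZVP in eight of ten or more of these steps: allow for as much on a next step of the class.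

This step's own sum, 21.6 kcal/mol, misses its barrier at B3LYP-D3(BJ)/def2-TZVP by 0.7 kcal/mol: within the allowance.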